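The bonds to make and break all carry their atom labels in the reaction as drawn: `Clc1ccc([C:2]#[N+:7][S-:5])cc1.CC(C)(C)[C:1]#[CH:8]>>CC(C)(C)[c:1]1[s:5][n:7][c:2](-c2ccc(Cl)cc2)[cH:8]1`.

The step drawn here, read from left to right, is a 1,3-dipolar cycloaddition of a nitrile sulfide to an alkyne.

On the left stands the nitrile sulfide `Clc1ccc([C:2]#[N+:7][S-:5])cc1`. Its carbon C2 carries a para-chlorophenyl ring and is triple-bonded to N7. N7 bears the formal plus charge, and S5, at the end of the chain, bears the formal minus charge. The partner is tert-butylacetylene, `CC(C)(C)[C:1]#[CH:8]`, a terminal alkyne. Its inner carbon C1 carries the tert-butyl group, and its end carbon C8 carries a single hydrogen. On the right stands one molecule, the isothiazole `CC(C)(C)[c:1]1[s:5][n:7][c:2](-c2ccc(Cl)cc2)[cH:8]1`.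

The two ends of the three-atom chain, C2 and S5, are the atoms that react, and each alkyne carbon takes one of them. The alkyne has two different ends, and the drawing pairs them in one particular way. Two bonds form. C2-C8 is new and joins the carbon of the nitrile sulfide to the hydrogen-bearing end of the alkyne. S5-C1 is new and joins the sulfur to the alkyne carbon with the tert-butyl group. These two bonds close a five-membered ring of S5, N7, C2, C8 and C1. No atom pair comes apart as drawn. What is gone is one bond from each triple bond: C2-N7 is triple on the left and double in a Kekulé drawing of the product, and C8-C1 likewise. The formal charges on N7 and S5 are gone on the right.

Both reaction energies are taken between the separate, relaxed molecules of the two sides, the reactant side's energy being taken off the product side's; energies, geometries and harmonic frequencies alike come from B3LYP-D3(BJ)/def2-SVP, gas phase; throughout this class two molecules become one. A correction of +4.2 kcal/mol leads from this step's reaction energy of -81.4 kcal/mol in electronic energy to -77.2 kcal/mol with zero-point energy. Joining two molecules into one turns part of their free motion into vibrations; each vibration holds zero-point energy even at absolute zero, and the product side carries more of that energy. Over 22,029 computed steps of every class in which two molecules become one (up to 28 non-hydrogen atoms), the corrections centre on a median of +4.5 kcal/mol, with four in five between +3.4 kcal/mol and +5.6 kcal/mol; a step of an unknown class can go by this: add 4.5 kcal/mol to its electronic reaction energy, give or take 1.1 kcal/mol. That count is mostly of cycloadditions, though, and a whole class of any kind can lie outside its margin. For the 396 steps counted in this class alone the correction has a median of +4.1 kcal/mol and spans +3.6 kcal/mol to +4.8 kcal/mol in four cases of five; this step's own correction lies inside that range. Knowing the class sharpens the estimate: add 4.1 kcal/mol to the electronic reaction energy of a further step to reach the one with zero-point energy, margin 0.7 kcal/mol, as far as that range reaches from the median; what the margin covers is the correction's spread, not the error of a reaction energy. On this step, by the count of molecules alone, -81.4 kcal/mol plus 4.5 kcal/mol gives -76.9 kcal/mol, 0.3 kcal/mol from the computed -77.2 kcal/mol: inside the count's margin of 1.1 kcal/mol. The class's rule yields -81.4 kcal/mol plus 4.1 kcal/mol, that is -77.3 kcal/mol, and leaves 0.1 kcal/mol to the computed -77.2 kcal/mol: inside the class's margin of 0.7 kcal/mol; of the two the class's rule lands nearer.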